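The reactant `Cc1ccc(/[CH:2]=[CH:7]\[O:3][CH2:5][CH:4]=[CH2:1])cc1` is an allyl vinyl ether. O3 links the allylic methylene C5 to the vinylic carbon C7, and C7 is doubly bonded to C2, which bears the para-methylphenyl ring. On the allyl side C5 is joined to C4, and C4 is doubly bonded to the terminal methylene C1. The product `Cc1ccc([C@H:2]([CH2:1][CH:4]=[CH2:5])[CH:7]=[O:3])cc1` is an aldehyde in which C2 has become a stereocentre carrying the aryl ring, the formyl group and an allyl chain. Comparing the two drawings gives the bond changes. C2-C1 forms. O3-C5 breaks. C7-O3 rises to a double bond, as does C5-C4, whereas C2-C7 drops to a single bond, and so does C4-C1. The reacting atoms make up a ring of six atoms at the transition state, in the chair shape.

From the structures alone, the forecaster reasoned that the six atoms reorganise in a single pericyclic event. It therefore expected a smooth profile with one saddle, without an intermediate or a shoulder. The forecaster mistakenly argued that the lone pairs on oxygen push electron density into the breaking bond, when in fact they donate into the vinyl π system, and it concluded that the cleavage at oxygen should run ahead of the carbon-carbon bond formation. The forecaster thought that the aryl group on C2 would stabilise the partial radical or cationic character developing there (the cationic part is probably mistaken, as C2 is the nucleophilic carbon of the vinyl ether), and on that premise it reasoned that the ring methyl group would add slightly to this as a mild donor. For the height of the barrier, the forecaster assumed a value typical of this rearrangement with a small basis and a dispersion-corrected hybrid functional, which the aryl conjugation should lower somewhat. The forecaster judged that replacing a carbon-carbon double bond by a carbon-oxygen double bond should release energy and pull the saddle toward the reactant side, while the head start of bond breaking should keep it near the middle; the guess was a central transition state.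

Two conventions are needed to follow the path: energies are given in electronic energy at B3LYP-D3(BJ)/def2-SVP in the gas phase, unless something else is named, and a barrier is counted from the minimum at the reactant end of the path, and the bond orders are of Wiberg's kind, in the IAO basis and the charges are IAO charges. On the reactant side of the saddle the thing to look at is the distance between the two carbon termini beside the state of the ether bond: 24% into the stretch of the path in which the bonds change, the electronic energy at B3LYP-D3(BJ)/def2-SVP in the gas phase stands at 22.3 kcal/mol above the minimum at the reactant end of the path; C2-C1 is 2.61 Å long (bond order 0.12), O3-C5 is 1.81 Å long (0.59). The saddle comes next, and the transition state lies at 39% of the stretch of the path in which the bonds change. Its height comes out as a 24.8 kcal/mol barrier in electronic energy above the minimum at the reactant end of the path at B3LYP-D3(BJ)/def2-SVP in the gas phase. A single-point energy on the same geometries yields a 31.0 kcal/mol barrier in electronic energy above the minimum at the reactant end of the path at ωB97M-V/def2-TZVP//B3LYP-D3(BJ)/def2-SVP in the gas phase. On the height, the blind forecast of 26.0 kcal/mol for the barrier in electronic energy above the minimum at the reactant end of the path at B3LYP-D3(BJ)/def2-SVP in the gas phase was 1.2 kcal/mol too high, which counts as a hit. Regarding the place of the saddle among the bond changes, the blind forecast that the transition state would be central holds: judged by how far the bond changes have come, the transition state is central. What remains is the product end, where the same two contacts are to be inspected again: 99% into the stretch of the path in which the bonds change, the electronic energy at B3LYP-D3(BJ)/def2-SVP in the gas phase stands at 2.0 kcal/mol below the minimum at the reactant end of the path; C2-C1 is 1.66 Å long (bond order 0.88), O3-C5 is 2.55 Å long (0.03). As to the sequence, the blind forecast that O3-C5 would change before C2-C1 along the path holds: along the path C2-C1 lags behind O3-C5. The forecast that the path would run in one stage holds: the path has a single stage.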